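Question: how high is the barrier for the loss of formic acid from `[CH2:3]=[N:4][CH:2](C)[C:6](=O)O`, and how does that number move from one level of theory to another?

Answer. Two bonds break, C3-H3 and C2-C6, and one new bond, C6-H3, forms. The labelled reaction is `C[CH:2]([N:4]=[CH2:3])[C:6](=O)O>>C[CH:2]=[N+:4]=[CH-:3].O=[CH:6]O`. In the reactant `C[CH:2]([N:4]=[CH2:3])[C:6](=O)O`, C2 carries a methyl group, the carboxyl carbon C6 and the nitrogen N4, and N4 is doubly bonded to the methylene carbon C3, which holds H3. In the step, H3 passes from C3 to C6 while C6 leaves C2. C6 departs with its two oxygen atoms and H3 as `O=[CH:6]O`. What stays is `[CH-:3]=[N+:4]=[CH:2]C`, in which C2-N4 rises to a double bond, N4 is drawn with a positive formal charge and C3 with a negative one. At the saddle point the reacting atoms C2, N4, C3, H3 and C6 form a ring of five atoms.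

How high is the climb to this saddle point? A convention comes before any energy: what follows is electronic energy at B3LYP-D3(BJ)/def2-SVP in the gas phase wherever nothing else is named, with each barrier counted from the minimum at the reactant end of the path. The saddle point and the minima on both sides were optimised at that level; the other two levels are single points on those structures.

For this step, the barrier in electronic energy above the minimum at the reactant end of the path in the gas phase, always with the saddle point and the minima on both sides as optimised at B3LYP-D3(BJ)/def2-SVP, comes to 65.4 kcal/mol at B3LYP-D3(BJ)/def2-SVP, 65.5 kcal/mol at B3LYP/def2-SVP and 72.8 kcal/mol at M06-2X/def2-TZVP.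

What does leaving out the dispersion correction do to the number? In the calculation, set against B3LYP-D3(BJ)/def2-SVP, B3LYP/def2-SVP//B3LYP-D3(BJ)/def2-SVP moves the barrier, counted from the minimum at the reactant end of the path, by 0.1 kcal/mol, which counts as about the same, both in electronic energy in the gas phase. The products then lie at a 31.5 kcal/mol reaction energy in electronic energy between the minima at the two ends of the path at B3LYP/def2-SVP//B3LYP-D3(BJ)/def2-SVP in the gas phase, beside a 34.7 kcal/mol reaction energy in electronic energy between the minima at the two ends of the path at B3LYP-D3(BJ)/def2-SVP in the gas phase.

What does the third level give? Here, set against B3LYP-D3(BJ)/def2-SVP, M06-2X/def2-TZVP//B3LYP-D3(BJ)/def2-SVP raises the barrier, counted from the minimum at the reactant end of the path, by 7.5 kcal/mol, both in electronic energy in the gas phase. For the products, the computed value is a 40.3 kcal/mol reaction energy in electronic energy between the minima at the two ends of the path at M06-2X/def2-TZVP//B3LYP-D3(BJ)/def2-SVP in the gas phase.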